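`C[Si](C)(C)C[NH2+:1][BH3-:7].FC[CH:5]=[O:4]`

Read from the drawn structures, the two members share everything but one group. Each starts from a nitrogen, N1, that is bonded to a boron, B7, and to the hydrogen H1, while B7 carries the hydrogen H7. The partner in both is `[O:4]=[CH:5]CF`, whose carbonyl atoms C5 and O4 stand next to a fluorine-bearing methylene group. The group on N1 is a (trimethylsilyl)methyl group in `[BH3-][NH2+]C[Si](C)(C)C` and a 4-bromophenyl group in `[BH3-][NH2+]c1ccc(Br)cc1`. The two reactions as drawn are `C[Si](C)(C)C[NH2+:1][BH3-:7].FC[CH:5]=[O:4]>>C[Si](C)(C)C[NH:1][BH2:7].FC[CH2:5][OH:4]` and `Brc1ccc([NH2+:1][BH3-:7])cc1.FC[CH:5]=[O:4]>>Brc1ccc([NH:1][BH2:7])cc1.FC[CH2:5][OH:4]`. Two bonds form, H1-O4 and H7-C5, and two break, H1-N1 and B7-H7. The varied group thus sits on N1, an atom that loses a bond, and N1 is joined to B7, which loses a bond as well.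

The forecaster reasoned that the hydride half of the step would be the more demanding one. It reasoned that a nitrogen donating strongly into boron should make B7-H7 more hydridic. The forecaster judged that the (trimethylsilyl)methyl group would push density toward N1. It expected the 4-bromophenyl group to pull the nitrogen lone pair into the ring. That should make the proton on N1 more acidic, but the forecaster thought that the weaker hydride half would matter more. The forecaster expected the (trimethylsilyl)methyl member to have the lower barrier. It also guessed at the gap between the two barriers.

What follows is electronic energy at ωB97M-V/def2-TZVP on geometries from B3LYP-D3(BJ)/def2-SVP in the gas phase, with each barrier counted from the separated molecules, wherever nothing else is named. The blind forecast that the (trimethylsilyl)methyl member would have the lower barrier does not hold: the barrier in electronic energy above the separated molecules at ωB97M-V/def2-TZVP//B3LYP-D3(BJ)/def2-SVP in the gas phase for the 4-bromophenyl member, 2.1 kcal/mol, is lower than that for the (trimethylsilyl)methyl member, 4.0 kcal/mol. On the width of the gap, the blind forecast of 2.5 kcal/mol for the gap by which the (trimethylsilyl)methyl member would lie below the other, both barriers taken in electronic energy above the separated molecules at ωB97M-V/def2-TZVP//B3LYP-D3(BJ)/def2-SVP in the gas phase, came out 4.4 kcal/mol too large. Stated directly, the barrier in electronic energy above the separated molecules at ωB97M-V/def2-TZVP//B3LYP-D3(BJ)/def2-SVP in the gas phase of the (trimethylsilyl)methyl member lies 1.9 kcal/mol above that of the 4-bromophenyl member.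

For the transition states, by bond order is meant the Wiberg bond order in the IAO basis, at B3LYP-D3(BJ)/def2-SVP. The transition state is early in both members. The varied group stands on N1, and the bonds of H1 are the pair to take up here. H1-O4 and H1-N1 are about equally far along at the transition state of the (trimethylsilyl)methyl member, and H1-O4 and H1-N1 are about equally far along at the transition state of the 4-bromophenyl member. The pair at H7 comes next: at the transition state of the (trimethylsilyl)methyl member, B7-H7 and H7-C5 are about equally far along, and B7-H7 and H7-C5 are about equally far along at the transition state of the 4-bromophenyl member. Across the two transferring hydrogens, at the transition state of the (trimethylsilyl)methyl member, H7-C5 is further along than H1-O4, and H7-C5 is further along than H1-O4 at the transition state of the 4-bromophenyl member. Of the two breaking bonds, B7-H7 is further along than H1-N1 at the transition state of the (trimethylsilyl)methyl member, and B7-H7 is further along than H1-N1 at the transition state of the 4-bromophenyl member. Set side by side, the two members are about the same in the H1-O4 distance, the H7-C5 distance, the H1-N1 distance, the B7-H7 distance, the share of its change in bond order that H1-O4 has made, the share of its change in bond order that H7-C5 has made, the share of its change in bond order that H1-N1 has made and the share of its change in bond order that B7-H7 has made, all at the transition state.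

At the end of the step, the reaction energy in electronic energy between the separate, relaxed molecules of the two sides at ωB97M-V/def2-TZVP//B3LYP-D3(BJ)/def2-SVP in the gas phase for the (trimethylsilyl)methyl member, -24.6 kcal/mol, is higher than that for the 4-bromophenyl member, -30.8 kcal/mol. One further pair of barriers remains. The barrier in electronic energy above the separated molecules at B3LYP-D3(BJ)/def2-SVP in the gas phase for the (trimethylsilyl)methyl member, -4.1 kcal/mol, is higher than that for the 4-bromophenyl member, -5.7 kcal/mol.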